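Look with me at the two molecules as drawn, `C[N:3](O)[CH:7](C)[C:4](O)=[O:2]` and `[OH2:8]`. What sits on the reacting atoms? C7 carries a methyl group, a hydrogen, the nitrogen N3 and the carboxyl carbon C4. N3 bears a methyl group and a hydroxyl group of its own. C4 holds a hydroxyl group and is double-bonded to O2. The second molecule offers only O8 and its hydrogen H8.

Now read the product, `C[N:3](O)[C:4](O)([OH:2])[CH:7](C)[OH:8]`. What has to happen? N3 leaves C7 and ends up on the neighbouring carbon, so C7-N3 breaks and C4-N3 forms. Into the place that N3 vacates comes the oxygen of the second molecule, so C7-O8 forms. That oxygen gives up a hydrogen: O8-H8 breaks and O2-H8 forms. C4-O2 drops to a single bond, and C4 ends with two hydroxyl groups and the nitrogen. At the saddle point the reacting atoms form a ring of six atoms. The saddle point and the minima on both sides of it were optimised at B3LYP-D3(BJ)/def2-SVP in the gas phase; every other level is a single point on those structures.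

How high is the barrier of such a step, and how far does the number differ from one level to another? A convention comes before any answer: energies are given in electronic energy at B3LYP-D3(BJ)/def2-SVP in the gas phase, unless something else is named, and a barrier is counted from the separated molecules.

Take the shifts before the barriers themselves. We begin with the closest relative by name: in electronic energy in the gas phase, the change from B3LYP-D3(BJ)/def2-SVP to B3LYP/def2-SVP//B3LYP-D3(BJ)/def2-SVP raises the barrier, counted from the separated molecules, by 3.5 kcal/mol. Which level comes next? In electronic energy in the gas phase, the change from B3LYP-D3(BJ)/def2-SVP to M06-2X/def2-TZVP//B3LYP-D3(BJ)/def2-SVP raises the barrier, counted from the separated molecules, by 9.9 kcal/mol. For the remaining level, in electronic energy in the gas phase, the change from B3LYP-D3(BJ)/def2-SVP to ωB97M-V/def2-TZVP//B3LYP-D3(BJ)/def2-SVP raises the barrier, counted from the separated molecules, by 7.9 kcal/mol.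

And the barriers, in that same order of levels? You start from a 48.4 kcal/mol barrier in electronic energy above the separated molecules at B3LYP-D3(BJ)/def2-SVP in the gas phase. The calculation then yields a 51.9 kcal/mol barrier in electronic energy above the separated molecules at B3LYP/def2-SVP//B3LYP-D3(BJ)/def2-SVP in the gas phase. After it you find a 58.3 kcal/mol barrier in electronic energy above the separated molecules at M06-2X/def2-TZVP//B3LYP-D3(BJ)/def2-SVP in the gas phase. The list closes with a 56.3 kcal/mol barrier in electronic energy above the separated molecules at ωB97M-V/def2-TZVP//B3LYP-D3(BJ)/def2-SVP in the gas phase.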